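Start with the groups around the reacting atoms, and keep the drawing in front of you: `COC(=O)[C:5](=[CH2:8])[CH2:6][N+:2](C)(C)[O-:9]>>COC(=O)[C:5]([CH2:8][O:9][N:2](C)C)=[CH2:6]`. The step drawn here, read from left to right, is a [2,3]-Meisenheimer rearrangement of an allylic amine oxide.

What does the reactant carry? N2 holds the formal positive charge and bears two methyl groups, the formally negative oxygen O9 and the methylene carbon C6. C6 is joined to C5, and C5 carries the methyl ester group and a double bond to the terminal methylene carbon C8. The reacting atoms form a chain: O9, N2, C6, C5, C8. Which bonds change between them? C6-N2 breaks, and C8-O9 forms between the two ends of that chain. C5-C6 rises to a double bond, and C8-C5 drops to a single bond. What does the product bear at these atoms? C8 now carries O9, O9 carries a neutral N2, and C6 is the methylene end of the double bond at C5.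

In the steps of this class one molecule passes through the saddle point; either barrier is a height above the reactant at its lowest located minimum; energies, harmonic frequencies and geometries are from B3LYP-D3(BJ)/def2-SVP, gas phase. The zero-point energy is the vibrational energy left at absolute zero; the saddle point's share less the starting point's is added to the electronic barrier. This step's barrier goes from 9.6 kcal/mol in electronic energy to 8.3 kcal/mol with zero-point energy: by -1.3 kcal/mol. 91 of this class's steps give a median correction of -1.5 kcal/mol; their middle four fifths span -1.9 kcal/mol to -0.9 kcal/mol; the step told here lies inside that range. A margin of 0.6 kcal/mol around the electronic barrier less 1.5 kcal/mol took in at least four in five of these steps: keep it for a further step. The rule's answer for this step is 8.1 kcal/mol, the calculated barrier 8.3 kcal/mol; they part by 0.2 kcal/mol: inside the margin. B3LYP-D3(BJ)/def2-SVP puts this step's electronic barrier too low: on the same geometries ωB97M-V/def2-TZVP gives 16.7 kcal/mol.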